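On seeing the structures, the forecaster thought of two opposite charges close together in one molecule. The step is drawn as `CN1C(=C(C(N[C@@H]1[NH2+:5][C@@:10](Oc1ccccc1)([O-:8])OC(C)(C)C)=O)Br)c1ccccc1.c1[nH:1][c:9](=[O:3])ccc1>>O=C1C(=C(c2ccccc2)N(C)[C@@H]([NH:5][C@@:10](OC(C)(C)C)(Oc2ccccc2)[OH:8])N1)Br.c1ccc[c:9]([n:1]1)[OH:3]`. In kind, the step is a proton relay by way of 2-pyridone that turns a zwitterionic tetrahedral adduct into the neutral form.

Which bonds must change? The substrate carries a positive charge on N5 and a negative charge on O8, and both atoms are bonded to C10. H5 is bonded to N5, and H1 is bonded to N1 of the pyridone. On the right, O8 bears the former H1 and O3 bears the former H5, and neither product carries a charge. Two bonds form, O8-H1 and H5-O3, and two break, N5-H5 and N1-H1.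

What should the energy do? In the gas phase, the forecaster reasoned that charges so close together would be very unstable. Neutralising them should release far more energy than the supposed cost of moving the pyridone to what the forecaster mistook for its less favoured tautomer (in the gas phase the hydroxy form is in fact slightly more stable). The step should therefore run strongly downhill, and the transition state should be early in energy. The forecaster judged the reactants to be high in energy to begin with, so only a shallow ridge should separate them from the products.

What should the two protons do? The forecaster reasoned that the alkoxide at O8 would be the strongest driver, so H1 should be the first to move and should sit well across toward O8 in the transition structure. As N1 lost H1, the pyridone should become amidate-like and O3 should become much more basic. O3 should then pull H5 from the acidic ammonium at N5. The forecaster expected N5-H5 to be stretched only moderately beyond a normal length at the transition state.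

How high is the barrier? Behind coordinates and energies stands OrbMol v2, which is a neural network potential. For the numbers below, the scale is gas-phase free energy (low modes treated after Grimme, 298 K, 1 atm), from the minimum at the start of the path; in that minimum the molecules lie together as one complex. The calculation shows a barrier of 1.7 kcal/mol. The blind guess of 2.0 kcal/mol for the barrier proved 0.3 kcal/mol too high. The barrier counts from one conformer and arrangement of the partners, and a lower one is not ruled out.

Where does H1 sit at the transition state? The reactant has an N1-H1 distance of 1.05 Å at the reactant end. The optimised saddle point shows N1-H1 measuring 1.28 Å at the saddle and O8-H1 at 1.20 Å at the transition state. The guess of 1.20 Å for O8-H1 proved right to the printed digit. In the product, the computed structure has O8-H1 of length 1.00 Å at the product end of the path.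

GFN2-xTB provided the Wiberg bond orders. The two bonds to H1 appear as O8-H1 with a bond order of 0.45 at the saddle and N1-H1 with a bond order of 0.42. The two bonds to H5 appear as H5-O3 with a bond order of 0.36 and N5-H5 with a bond order of 0.51. Beside them, the bonds at the two oxygens that receive the hydrogens show C10-O8 with a bond order of 1.14 and O3-C9 with a bond order of 1.31.

What remains is H5 itself. The product has H5-O3 at 1.00 Å at the path's end, and the saddle point has H5-O3 of length 1.29 Å at the transition state. H5-O3 in the transition state, 1.29 Å, is longer than O8-H1, 1.20 Å. On the nitrogen side, the reactant shows N5-H5 at 1.05 Å at the reactant end. The transition state shows N5-H5 of length 1.22 Å in the transition state. The forecast of 1.15 Å for N5-H5 lay 0.07 Å too short. The potential approximates ωB97M-V/def2-TZVPD. A fit to DFT on related steps lowered the energy of the saddle point by three tenths of a kcal/mol.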